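The bonds that change in `CC(C)[C@H:5]1[CH2:8][CH:4]=[N:7]1>>CC(C)/[CH:5]=[N:7]/[CH:4]=[CH2:8]` are C8-C5, C8-C4, N7-C5 and C4-N7. C8-C5 breaks. No pair of atoms that starts unbonded ends up bonded, and the other three changes are changes of order: C8-C4 rises to a double bond, N7-C5 rises to a double bond, and C4-N7 drops to a single bond. The reactant is a four-membered ring of three carbons and one nitrogen. C5 is joined to C8 and to N7, C8 is joined to C4, and C4 carries the double bond to N7. C5 bears the isopropyl group and one hydrogen and is the stereocentre of the ring as drawn; C8 is a methylene carbon, and C4 bears one hydrogen. C8-C5 breaks, so the ring becomes a chain with its atoms in the sequence C5, N7, C4, C8. C5 and C8 are the ends of that chain. Each of these two carbons has lost a neighbour, and valence asks of each a second bond to the neighbour it still has. C4 and N7, in the middle, supply the electrons for this by giving up the double bond between them. In arrow terms, four electrons move around the ring: the pair of the breaking bond settles between C8 and C4, and the pair of the old double bond settles between N7 and C5. No hydrogen changes its atom, the isopropyl group stays on C5, and reactant and product are isomers. The product as drawn has two double bonds, one on each side of N7, with the isopropyl group and C4 on opposite sides of the new double bond at C5. C5 is no longer a stereocentre. How high is the barrier of this step?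

Energies are electronic, at B3LYP-D3(BJ)/def2-SVP; the barrier is counted from the minimum at the reactant end of the path; each number in a solvent rests on single points at the gas-phase geometries and is set against the gas phase; 0.5 kcal/mol or less counts as about the same. The calculation finds, for the opening of the ring, a barrier of 31.7 kcal/mol in the gas phase. For acetonitrile, the conductor-like model raises the barrier by 0.3 kcal/mol; SMD raises it by 1.0 kcal/mol: the first counts as about the same as in the gas phase. For toluene, the conductor-like model raises the barrier by 0.1 kcal/mol; SMD raises it by 0.8 kcal/mol: the first counts as about the same as in the gas phase. Acetonitrile and toluene leave the barrier about where the other does, 0.2 kcal/mol apart, both in the conductor-like model. By charge is meant the IAO charge. The labelled atoms are the ring atoms C4, C5, N7 and C8 of the reactant as drawn, and at them C8-C5 breaks, C8-C4 rises to a double bond, N7-C5 rises to a double bond and C4-N7 drops to a single bond. At the transition state the labelled atoms bear 0.11 e more charge, signs aside, than at the reactant end of the path. In every 100 steps computed alike whose labelled atoms bear over 0.10 e more charge, signs aside, at the transition state, acetonitrile in the conductor-like model lowers the barrier in 64, raises it in 16 and leaves it about the same in 20: this step belongs to the 20 with about the same barrier; in SMD acetonitrile raises this step's barrier.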